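Take the drawing and trust nothing else yet: `C[C:9]#[N+:4][CH2-:7].c1csc([C:2]#[CH:1])c1>>C[C:9]1=[N:4][CH2:7][CH:1]=[C:2]1c1cccs1`. On the left, C9 carries a methyl group and a triple bond to N4, and N4 bears the formal positive charge. N4 is also joined to C7, a methylene end with the formal negative charge. In the other partner, C2 carries the thiophene ring, attached through the ring carbon next to sulfur, and C1 carries one hydrogen; C2-C1 is the triple bond between them.

As drawn, from left to right, this step is a 1,3-dipolar cycloaddition of a nitrile ylide to an alkyne.

The atoms can be counted: every atom of the two partners reappears in the product. C1 keeps its hydrogen and C7 keeps both of its own. Two bonds form, C9-C2 and C7-C1, and C2-C1 and C9-N4 are each drawn triple on the left and double on the right. The drawn product holds a new five-membered ring of four carbons and one nitrogen, and the methyl group and the thiophene ring sit on neighbouring ring carbons.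

A drawing carries no distance and no energy, and for those the calculation has to speak. Unless the sentence names something else, read every energy as electronic energy at B3LYP-D3(BJ)/def2-SVP in the gas phase and every barrier as measured from the complex of the two partners. Bond orders are Wiberg bond orders in the IAO basis.

How far apart do C9 and C2 stand, and C7 and C1? 2% of the way along the stretch of the path in which the bonds change, the electronic energy at B3LYP-D3(BJ)/def2-SVP in the gas phase lies 5.8 kcal/mol above the complex of the two partners; C9-C2 measures 2.71 Å (bond order 0.06), C7-C1 measures 2.79 Å (0.07).

Where does the transition state lie? The transition state is reached at 24% of the stretch of the path in which the bonds change.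

How high is the climb to that point? The climb comes out as a barrier of 8.4 kcal/mol above the complex of the two partners, in electronic energy at B3LYP-D3(BJ)/def2-SVP in the gas phase. Beside it stands a barrier of 9.7 kcal/mol above the complex of the two partners, in electronic energy at ωB97M-V/def2-TZVP//B3LYP-D3(BJ)/def2-SVP in the gas phase.

And what of C9-C2 and C7-C1 at the transition state, taken as a pair? The two forming bonds have made 17% of their change in bond order at the transition state, on average: by that measure (under 40% early, over 60% late) it is early; where it lies on the way, in per cent of the stretch, is another measure. The path runs in one stage.

What do C9-C2 and C7-C1 measure towards the close of the stretch? 97% of the way along the stretch of the path in which the bonds change, the electronic energy at B3LYP-D3(BJ)/def2-SVP in the gas phase lies 70.8 kcal/mol below the complex of the two partners; C9-C2 measures 1.67 Å (bond order 0.95), C7-C1 measures 1.55 Å (1.00).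

At 97% of that stretch the path is not yet at its end: the energy there lies 17.7 kcal/mol above the minimum at the product end of the path. The calculation closes on a reaction energy of -88.5 kcal/mol between the minima at the two ends of the path, in electronic energy at B3LYP-D3(BJ)/def2-SVP in the gas phase.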